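Both paths start from the same two molecules, `Fc1ccccc1[C:4]#[N+:8][S-:5]` and `C1CC1[C:7]#[CH:3]`. The sulfur-bearing molecule has a chain of three atoms, C4, N8 and S5, with a fluorinated benzene ring on C4. S5 stands at the open end of the chain and carries the formal negative charge, and N8 carries the formal positive one. The other molecule has a triple bond between C7 and C3: C7 bears the cyclopropyl ring and C3 bears a hydrogen. Each path ends in a five-membered ring. That ring holds C4, N8, S5 and both carbons of the triple bond, and two bonds form on either path.

What has to be known at the outset is where each carbon of the triple bond goes, and the drawings settle that. On the substituted carbon at carbon path, `Fc1ccccc1[C:4]#[N+:8][S-:5].C1CC1[C:7]#[CH:3]>>Fc1ccccc1-[c:4]1[n:8][s:5][cH:3][c:7]1C1CC1`, C4-C7 forms and S5-C3 forms, and the cyclopropyl ring ends up on the carbon joined to C4, in `Fc1ccccc1-c1nscc1C1CC1`. On the substituted carbon at sulfur path, `Fc1ccccc1[C:4]#[N+:8][S-:5].C1CC1[C:7]#[CH:3]>>Fc1ccccc1-[c:4]1[n:8][s:5][c:7](C2CC2)[cH:3]1`, C4-C3 forms and S5-C7 forms, and the cyclopropyl ring ends up on the carbon joined to S5, in `Fc1ccccc1-c1cc(C2CC2)sn1`. The two products are isomers, with the same atoms in a different order around the ring.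

The drawings leave the rest open, and any talk of changing bonds and of charge needs its terms fixed: charges are IAO charges and bond orders are Wiberg bond orders in the IAO basis, at B3LYP-D3(BJ)/def2-SVP. How far has each new bond come at its transition state? How high is each barrier, and how wide is the gap between the two? Do the reacting atoms differ in charge from one transition state to the other?

Start with the substituted carbon at carbon path, where C4 meets C7 and S5 meets C3. How far have these two bonds come when the transition state is reached? C4-C7 stands at 19% of its change in bond order at the transition state of the substituted carbon at carbon path, and S5-C3 stands at 21% of its change in bond order. Now the same question for the substituted carbon at sulfur path, where the pairings are swapped and C4 meets C3 while S5 meets C7. C4-C3 stands at 21% of its change in bond order at the transition state of the substituted carbon at sulfur path, and S5-C7 stands at 16% of its change in bond order.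

Those are fractions of a change, and they say nothing yet about energy. A sceptic wants the height of each barrier next, and a height means nothing until its reference is stated. The level is ωB97M-V/def2-TZVP//B3LYP-D3(BJ)/def2-SVP in the gas phase and the energies are given in electronic energy, unless something else is named; a barrier is counted from the separated molecules. With that stated, what does each path come to? The barrier in electronic energy above the separated molecules at ωB97M-V/def2-TZVP//B3LYP-D3(BJ)/def2-SVP in the gas phase on the substituted carbon at sulfur path, 11.5 kcal/mol, and that on the substituted carbon at carbon path, 11.4 kcal/mol, are about the same. How wide is the gap? The barrier in electronic energy above the separated molecules at ωB97M-V/def2-TZVP//B3LYP-D3(BJ)/def2-SVP in the gas phase of the substituted carbon at carbon path and that of the substituted carbon at sulfur path lie 0.1 kcal/mol apart, which counts as about the same. Can a single path be named from these two values? The substituted carbon at carbon path and the substituted carbon at sulfur path lie too close to name a winner.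

The transition states themselves remain to be examined, one question at a time. Where do they stand on the way from the starting molecules to the products? The transition state is early in both paths. Is the making of the two bonds balanced on the path that joins C4 to C7? S5-C3 and C4-C7 are about equally far along at the transition state of the substituted carbon at carbon path.

Next the charges, atom by atom. Does C4 tell the two paths apart? The charge on C4 at the transition state of the substituted carbon at sulfur path, 0.11 e, and that at the transition state of the substituted carbon at carbon path, 0.11 e, are about the same. And S5, at the other end of the chain? The charge on S5 at the transition state of the substituted carbon at carbon path, 0.05 e, is more positive than that at the transition state of the substituted carbon at sulfur path, 0.02 e. That leaves the two carbons of the triple bond, the atoms that trade places at the fork. Here the calculation has C3 with a charge of -0.27 e at the transition state of the substituted carbon at sulfur path and C7 with a charge of 0.00 e. The rival structure shows C3 with a charge of -0.22 e at the transition state of the substituted carbon at carbon path and C7 with a charge of -0.07 e.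

The products are still to be weighed, each a finished ring. How do the two reactions compare in energy? The reaction energy in electronic energy between the separate, relaxed molecules of the two sides at ωB97M-V/def2-TZVP//B3LYP-D3(BJ)/def2-SVP in the gas phase on the substituted carbon at sulfur path, -87.6 kcal/mol, is lower than that on the substituted carbon at carbon path, -86.2 kcal/mol. One question is left: what do the barriers look like when taken from the method used for the geometries? The barrier in electronic energy above the separated molecules at B3LYP-D3(BJ)/def2-SVP in the gas phase on the substituted carbon at sulfur path, 7.5 kcal/mol, and that on the substituted carbon at carbon path, 7.7 kcal/mol, are about the same.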